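`[c:6]12c(c(=O)n(c([n:3]2)C)-c2ccc(cc2)Cl)c[n:8][n:1]1-[c:4]1[c:2](ccc[cH:5]1)[CH3:7]`

We start with the groups around the bond N1-C4 in `[c:6]12c(c(=O)n(c([n:3]2)C)-c2ccc(cc2)Cl)c[n:8][n:1]1-[c:4]1[c:2](ccc[cH:5]1)[CH3:7]`. Of the four atoms beside the axis, C2 bears a methyl group, C5 bears a hydrogen, C6 belongs to a fused ring and N8 is bare. The ring on C4 is a benzene ring, and its partner joins a ring holding N1 and N8 to a ring holding N3, with C6 shared between them. Farther out, that fused system carries a carbonyl group, a methyl group and a chlorine-bearing benzene ring, and we leave those aside: they lie away from the axis.

Behind energies and coordinates stands the neural network potential OrbMol v2. The benzene ring turns about N1-C4, and we take the fused system as our fixed frame. What happens here is the passage of two joined aromatic rings through a common plane.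

What does the drawing leave open? How far apart do the ring planes stand before the turn begins? Which atoms meet in the flat form, and how tight does each meeting get? Does the bond N1-C4 stretch at the top? What does the passage cost, and does the turn end where it began in energy?

In the flat form C6 lines up with C5, and N8 with C2. A second flat form, C6 beside C2, was left out. The angle between the two ring planes is about 55° at the outset, 0° at the top and about 55° at the finish. At the top the dihedral angle C6-N1-C4-C2 comes to 180°. At the outset N1-C4 is 1.43 Å, at the top 1.44 Å, at the finish 1.43 Å. At the outset the angle N8-N1-C4 is 121°, at the top 120°, at the finish 121°.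

We now find the atoms that meet. N3 sits on C6, H5 sits on C5, and H7 belongs to the methyl group on C2. Where C6 passes C5, the nearest approach is N3···H5 at 2.12 Å. Where N8 passes C2, the nearest approach is N8···H7 at 2.51 Å.

Now we turn to the energies. Gas-phase electronic energy is meant, measured from the starting minimum. The passage through the top costs a barrier of 5.2 kcal/mol. One starting conformer underlies the barrier. The end minus the start is 0.1 kcal/mol, too little to call one the lower. The potential imitates ωB97M-V with def2-TZVPD.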